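`C/[N:5]=[CH:7]/[O:2][c:9]1ccc(-c2ccccc2)cn1`

Here C9-N5 has to form and C9-O2 has to break, and you find both in the reaction as drawn: `C/[N:5]=[CH:7]/[O:2][c:9]1ccc(-c2ccccc2)cn1>>C[N:5]([CH:7]=[O:2])[c:9]1ccc(-c2ccccc2)cn1`. As drawn, from left to right, this step is a Chapman rearrangement.

What stands on the left? The reactant is an imidate. Start at the methyl group, which is bonded to N5. N5 carries a double bond to C7. C7 bears one hydrogen and a single bond to O2. O2 has a second single bond, to C9, and C9 belongs to a six-membered pyridine ring. Which neighbours does C9 have in that ring? One is the ring nitrogen, the other a ring carbon with one hydrogen. Para to C9 stands the ring carbon that bears a phenyl group, a second six-membered ring joined through a single bond. So O2 links two carbons, C7 and C9, and N5 links the methyl carbon and C7.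

What has to change? Four bonds in all: one forms, one breaks, and two change their order. C9-O2 breaks. C9-N5 forms. C9 thereby exchanges O2 for N5 as its substituent outside the ring. O2-C7 rises to a double bond. C7-N5 drops to a single bond. No bond to hydrogen stands among the changes, and C7 keeps its hydrogen. The bonds of the phenyl group and the bonds to the ring nitrogen stay as drawn.

And what is new on the right? The product is a tertiary formamide. N5 bears three carbons: the methyl carbon, C7 and C9 of the pyridine ring. C7 is now a formyl carbon, and O2 is its carbonyl oxygen.

In this class one molecule passes through the saddle point; level, geometries and harmonic frequencies: B3LYP-D3(BJ)/def2-SVP; an ideal gas, 298.15 K, 1 atm; barriers count from the reactant at its lowest located minimum. From electronic to Gibbs free energy a barrier adds three changes: zero-point energy, thermal enthalpy, and entropy times minus the temperature. A correction of -1.2 kcal/mol leads from 39.9 kcal/mol in electronic energy to 38.7 kcal/mol in free energy. Four in five of 127 counted reactions of the class show a correction from -1.7 kcal/mol to -0.5 kcal/mol, median -1.0 kcal/mol; here it lies inside that range. A margin of 0.7 kcal/mol around the electronic barrier less 1.0 kcal/mol took in at least four in five of these reactions: keep it for a further reaction. 39.9 kcal/mol less 1.0 kcal/mol leaves 38.9 kcal/mol; computed: 38.7 kcal/mol; the gap, 0.2 kcal/mol, lies inside the margin.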